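In the pyranone `O=c1o[cH:1][c:6](C(F)(F)F)[cH:7][cH:4]1` the ring oxygen is bonded to C1, the trifluoromethyl group sits on C6 next to C1, and C4 is bonded to the carbonyl carbon. The alkyne `c1ccc([C:3]#[CH:2])nc1` carries a 2-pyridyl group on C3 and a hydrogen on the terminal C2. The alkyne of the second member, `O=[N+]([O-])c1ccc([C:3]#[CH:2])cc1`, carries a 4-nitrophenyl group in the same place. The reaction as drawn for the 2-pyridyl member is `O=c1o[cH:1][c:6](C(F)(F)F)[cH:7][cH:4]1.c1ccc([C:3]#[CH:2])nc1>>O=C1O[C@H:1]2[C:6](C(F)(F)F)=[CH:7][C@@H:4]1[C:3](c1ccccn1)=[CH:2]2`. C4-C3 and C1-C2 form, and C3-C2 goes from a triple to a double bond. The one change sits directly on C3, an atom that gains a bond.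

The forecaster reasoned that the lactone carbonyl and the trifluoromethyl group would leave the ring electron-poor. The forecaster reasoned that such a ring would need an alkyne able to donate into its empty orbital. The forecaster expected the 2-pyridyl group to withdraw only mildly and to leave the filled orbital of the alkyne relatively high. The forecaster expected the 4-nitrophenyl group to lower the same orbital strongly and to hurt that donor role. It also thought that the nitro group would stabilise the alkyne reactant through conjugation beyond what it gave the transition structure. The forecaster concluded that the 2-pyridyl member would have the lower barrier and put a figure on the gap.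

The level is ωB97M-V/def2-TZVP//B3LYP-D3(BJ)/def2-SVP in the gas phase and the energies are given in electronic energy, unless something else is named; a barrier is counted from the separated molecules. On the order of the two barriers, the blind forecast that the 2-pyridyl member would have the lower barrier holds: the barrier in electronic energy above the separated molecules at ωB97M-V/def2-TZVP//B3LYP-D3(BJ)/def2-SVP in the gas phase for the 4-nitrophenyl member, 22.8 kcal/mol, is higher than that for the 2-pyridyl member, 21.0 kcal/mol. The blind forecast of 1.5 kcal/mol for the gap by which the 2-pyridyl member would lie below the other, both barriers taken in electronic energy above the separated molecules at ωB97M-V/def2-TZVP//B3LYP-D3(BJ)/def2-SVP in the gas phase, came out 0.3 kcal/mol too small, which counts as a hit. Set directly side by side, the barrier in electronic energy above the separated molecules at ωB97M-V/def2-TZVP//B3LYP-D3(BJ)/def2-SVP in the gas phase of the 2-pyridyl member lies 1.8 kcal/mol below that of the 4-nitrophenyl member.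

The varied group stands on C3. The bond to ask about next is C4-C3. C4-C3 at the transition state of the 4-nitrophenyl member, 2.70 Å, is longer than that bond at the transition state of the 2-pyridyl member, 2.65 Å. Within each member the two bonds differ in length: C1-C2 at the transition state of the 2-pyridyl member, 1.96 Å, is shorter than C4-C3, 2.65 Å, while C1-C2 at the transition state of the 4-nitrophenyl member, 1.94 Å, is shorter than C4-C3, 2.70 Å. By bond order is meant the Wiberg bond order in the IAO basis, at B3LYP-D3(BJ)/def2-SVP. At the transition state of the 2-pyridyl member, C1-C2 is further along than C4-C3, and C1-C2 is further along than C4-C3 at the transition state of the 4-nitrophenyl member. Across the pair, the two members are about the same in the C1-C2 distance, the share of its change in bond order that C4-C3 has made and the share of its change in bond order that C1-C2 has made, all at the transition state. For the position along the path, the transition state is early in both members.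

The step ends at the bridged lactones `O=C1O[C@@H]2C=C(c3ccccn3)[C@H]1C=C2C(F)(F)F` and `O=C1O[C@@H]2C=C(c3ccc([N+](=O)[O-])cc3)[C@H]1C=C2C(F)(F)F`. Between these two end points, the reaction energy in electronic energy between the separate, relaxed molecules of the two sides at ωB97M-V/def2-TZVP//B3LYP-D3(BJ)/def2-SVP in the gas phase for the 4-nitrophenyl member, -40.1 kcal/mol, is higher than that for the 2-pyridyl member, -44.1 kcal/mol. For the level that supplied the geometries, the barrier in electronic energy above the separated molecules at B3LYP-D3(BJ)/def2-SVP in the gas phase for the 4-nitrophenyl member, 15.9 kcal/mol, is higher than that for the 2-pyridyl member, 14.7 kcal/mol.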